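I start at the reactant end of the path, with every bond as drawn. The reaction is `C1CCC([C:7](=[CH2:1])[CH2:3][O:4][C:9]#[N:2])C1>>C1CCC([C:7]([CH2:1][N:2]=[C:9]=[O:4])=[CH2:3])C1`. As drawn, from left to right, this step is a [3,3]-sigmatropic rearrangement of an allylic cyanate or thiocyanate to an isocyanate or isothiocyanate.

I read the left side atom by atom. C7 carries a cyclopentane ring. C7 is double-bonded to the methylene carbon C1 and single-bonded to the methylene carbon C3. C3 holds O4, O4 holds C9, and C9 is triple-bonded to N2. Now the right side. N2 sits on C1. C9 stands between N2 and O4, with a double bond to each. C3 is a methylene carbon again, now double-bonded to C7.

So the drawing gives me one bond that forms and one that breaks. N2-C1 forms. O4-C3 breaks. The remaining changes lie among the atoms between them. C3-C7 rises to a double bond. C7-C1 drops to a single bond. C9-O4 rises to a double bond. N2-C9 is triple on the left and double on the right. I commit to this reading. I keep my eye on C1, C7, C3, O4, C9 and N2. At the transition state the reacting atoms form a ring of six atoms.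

That is all the drawing gives me. Now I need numbers. The level is B3LYP-D3(BJ)/def2-SVP in the gas phase and the energies are given in electronic energy, unless something else is named; a barrier is counted from the minimum at the reactant end of the path. Bond orders are Wiberg bond orders in the IAO basis.

Where does the transition state lie? The transition state lies at 33% of the stretch of the path in which the bonds change. How high does it stand? In the calculation the climb comes out as a 15.2 kcal/mol barrier above the minimum at the reactant end of the path, in electronic energy at B3LYP-D3(BJ)/def2-SVP in the gas phase. Beside it stands a 19.4 kcal/mol barrier above the minimum at the reactant end of the path, in electronic energy at ωB97M-V/def2-TZVP//B3LYP-D3(BJ)/def2-SVP in the gas phase.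

How far have the two bonds gone by the transition state? The two forming and breaking bonds have made 38% of their change in bond order at the transition state, on average: by that measure (under 40% early, over 60% late) it is early; where it lies on the way, in per cent of the stretch, is another measure. Which of the two has come further there? O4-C3 is further along than N2-C1 at the transition state. And do they change together or one after the other? Along the path O4-C3 changes before N2-C1. The path runs in one stage.

The bond to watch now is N2-C1, with O4-C3 beside it. On the computed path, once 48% of the stretch of the path in which the bonds change lies behind, the electronic energy at B3LYP-D3(BJ)/def2-SVP in the gas phase has come to 13.0 kcal/mol above the minimum at the reactant end of the path; N2-C1 measures 2.25 Å (bond order 0.33), O4-C3 measures 2.22 Å (0.19).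

I turn to N2-C1 and O4-C3 once more. According to the calculation, once 97% of that stretch lies behind, the energy has come to -16.0 kcal/mol; N2-C1 measures 1.53 Å (bond order 0.88), O4-C3 measures 2.71 Å (0.01).

The path goes on beyond the point at 97% of that stretch: the energy there is still 14.5 kcal/mol above the minimum at the product end of the path. The calculation gives a reaction energy of -30.5 kcal/mol between the minima at the two ends of the path, in electronic energy at B3LYP-D3(BJ)/def2-SVP in the gas phase.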